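`COCc1ccc[c:8]([O:1][C:2](SC)=[S:6])c1`

Start with the drawing. A benzene ring carries a methoxymethyl group on one carbon and, meta to it, the reacting carbon C8. C8 is bonded to O1, O1 to C2, and C2 carries a double bond to S6 and a single bond to the sulfur of a methylsulfanyl group. S6 stands two bonds from O1 and three from C8. The reaction as drawn is `COCc1ccc[c:8]([O:1][C:2](SC)=[S:6])c1>>COCc1ccc[c:8]([S:6][C:2](SC)=[O:1])c1`. Comparing the two sides, C8-S6 forms and C8-O1 breaks. O1-C2 rises to a double bond, and C2-S6 drops to a single bond. The step drawn here, read from left to right, is a 1,3 shift of an aryl group from oxygen to sulfur in O-aryl thiono compounds.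

Two things are open. How high is the saddle point between these structures? And when somebody says "the barrier", which number do they mean, given that one saddle point can be quoted in several kinds of energy and at several levels?

Fix the convention before any number: unless the sentence names something else, read every energy as electronic energy at ωB97M-V/def2-TZVP on geometries from B3LYP-D3(BJ)/def2-SVP in the gas phase and every barrier as measured from the reactant at its lowest located minimum. The reference number for these notes is a 42.1 kcal/mol barrier in electronic energy above the reactant at its lowest located minimum at ωB97M-V/def2-TZVP//B3LYP-D3(BJ)/def2-SVP in the gas phase.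

Now the kinds of energy, one at a time, on the same saddle point. Zero-point energy goes in next, and the step shows a 40.3 kcal/mol barrier in electronic energy with zero-point energy above the reactant at its lowest located minimum at ωB97M-V/def2-TZVP//B3LYP-D3(BJ)/def2-SVP in the gas phase. The enthalpy of activation is the heat content of the saddle point minus that of the reactant at constant pressure and a given temperature, with zero-point and thermal motion counted in. Enthalpy comes out at a 40.3 kcal/mol barrier in enthalpy above the reactant at its lowest located minimum at ωB97M-V/def2-TZVP//B3LYP-D3(BJ)/def2-SVP in the gas phase. Free energy brings a 40.7 kcal/mol barrier in free energy (harmonic, 1 atm) above the reactant at its lowest located minimum at ωB97M-V/def2-TZVP//B3LYP-D3(BJ)/def2-SVP in the gas phase. Switching the standard state brings a 40.7 kcal/mol barrier in free energy (harmonic, 1 M) above the reactant at its lowest located minimum at ωB97M-V/def2-TZVP//B3LYP-D3(BJ)/def2-SVP in the gas phase. With the low modes handled differently, the calculation arrives at a 40.4 kcal/mol barrier in free energy (low modes after Grimme, 1 atm) above the reactant at its lowest located minimum at ωB97M-V/def2-TZVP//B3LYP-D3(BJ)/def2-SVP in the gas phase. Switching the standard state there brings a 40.4 kcal/mol barrier in free energy (low modes after Grimme, 1 M) above the reactant at its lowest located minimum at ωB97M-V/def2-TZVP//B3LYP-D3(BJ)/def2-SVP in the gas phase. Back at the level of the geometries, the barrier, counted from the reactant at its lowest located minimum, falls by 1.7 kcal/mol when free energy (low modes after Grimme, 1 atm) takes the place of electronic energy at B3LYP-D3(BJ)/def2-SVP in the gas phase.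

Next, hold the geometries and change the level. The barrier in electronic energy above the reactant at its lowest located minimum in the gas phase, always with the saddle point and the minima on both sides as optimised at B3LYP-D3(BJ)/def2-SVP, comes to 41.1 kcal/mol at B3LYP-D3(BJ)/def2-SVP, 38.3 kcal/mol at B3LYP-D3(BJ)/def2-TZVP, 45.9 kcal/mol at M06-2X/6-31G(d), 42.1 kcal/mol at PBE0-D3(BJ)/def2-SVP and 42.1 kcal/mol at ωB97M-V/def2-TZVP. Set against the level of the geometries, going from B3LYP-D3(BJ)/def2-SVP to B3LYP-D3(BJ)/def2-TZVP//B3LYP-D3(BJ)/def2-SVP, in electronic energy in the gas phase, lowers the barrier, counted from the reactant at its lowest located minimum, by 2.8 kcal/mol. On the same saddle point, going from B3LYP-D3(BJ)/def2-SVP to M06-2X/6-31G(d)//B3LYP-D3(BJ)/def2-SVP, in electronic energy in the gas phase, raises the barrier, counted from the reactant at its lowest located minimum, by 4.8 kcal/mol.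

Where does the step lead? The calculation finds a reaction energy of -12.2 kcal/mol in electronic energy between the minima at the two ends of the path at B3LYP-D3(BJ)/def2-SVP in the gas phase. The step has a reaction energy of -14.0 kcal/mol in electronic energy between the minima at the two ends of the path at ωB97M-V/def2-TZVP//B3LYP-D3(BJ)/def2-SVP in the gas phase.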